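In `Cl[C:9]([CH:2]=[CH2:4])=[CH2:5]` a chlorine sits on C9, which also carries the methylene end C5 and the vinyl carbon C2, and C2 leads on to the second methylene end, C4. In `Clc1ccccc1[CH:6]=[O:1]` the aldehyde carbon C6 bears a benzene ring with a chlorine ortho to it, and O1 is its oxygen. The step as drawn is `Cl[C:9]([CH:2]=[CH2:4])=[CH2:5].Clc1ccccc1[CH:6]=[O:1]>>Clc1ccccc1[C@H:6]1[CH2:5][C:9](Cl)=[CH:2][CH2:4][O:1]1`.

The step drawn here, read from left to right, is a hetero-Diels-Alder reaction of a diene with a heterodienophile.

Which bonds change? C5-C6 forms and C4-O1 forms. C9-C2 rises to a double bond. C5-C9 drops to a single bond, C2-C4 drops to a single bond and C6-O1 drops to a single bond. The product ring holds six atoms, O1 among them.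

How hard should this be? The forecaster reasoned that the strong, polar carbon-oxygen double bond would be a poor partner for the diene. The chlorine on C9 should give the diene no help. The ring on C6 might help slightly. The forecaster concluded that the climb should be hard.

What should the step release? The forecaster reasoned that two pi bonds would be traded for two sigma bonds. It thought the loss of the strong carbonyl pi bond and of the ring's conjugation would leave a weaker driving force than in an all-carbon case.

How high is the barrier, then? The setting, unless another is named: electronic energy, ωB97M-V/def2-TZVP//B3LYP-D3(BJ)/def2-SVP, the gas phase, with a barrier measured from the separated molecules. The calculation gives a barrier of 21.3 kcal/mol in electronic energy above the separated molecules at ωB97M-V/def2-TZVP//B3LYP-D3(BJ)/def2-SVP in the gas phase. The blind forecast of 31.0 kcal/mol for the barrier in electronic energy above the separated molecules at ωB97M-V/def2-TZVP//B3LYP-D3(BJ)/def2-SVP in the gas phase proved 9.7 kcal/mol too high.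

Does the kind of energy matter? Next in line stands a barrier of 23.2 kcal/mol in electronic energy with zero-point energy above the separated molecules at ωB97M-V/def2-TZVP//B3LYP-D3(BJ)/def2-SVP in the gas phase. Enthalpy comes as a barrier of 22.3 kcal/mol in enthalpy above the separated molecules at ωB97M-V/def2-TZVP//B3LYP-D3(BJ)/def2-SVP in the gas phase. The computed free energy shows a barrier of 37.0 kcal/mol in free energy (harmonic, 1 atm) above the separated molecules at ωB97M-V/def2-TZVP//B3LYP-D3(BJ)/def2-SVP in the gas phase.

The treatment of low modes after Grimme gives each vibration an entropy between that of a harmonic oscillator and that of a free rotor, closer to the rotor the softer the vibration, while zero-point energy and enthalpy stay harmonic. That treatment yields a barrier of 37.8 kcal/mol in free energy (low modes after Grimme, 1 atm) above the separated molecules at ωB97M-V/def2-TZVP//B3LYP-D3(BJ)/def2-SVP in the gas phase. The other standard state brings a barrier of 35.1 kcal/mol in free energy (harmonic, 1 M) above the separated molecules at ωB97M-V/def2-TZVP//B3LYP-D3(BJ)/def2-SVP in the gas phase. With both changes in place the figure is a barrier of 35.9 kcal/mol in free energy (low modes after Grimme, 1 M) above the separated molecules at ωB97M-V/def2-TZVP//B3LYP-D3(BJ)/def2-SVP in the gas phase.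

From where is the climb counted? The two partners also form a complex, and from that minimum the calculation has a barrier of 25.7 kcal/mol in electronic energy above the complex of the two partners at ωB97M-V/def2-TZVP//B3LYP-D3(BJ)/def2-SVP in the gas phase. The same zero in free energy carries a barrier of 29.2 kcal/mol in free energy (low modes after Grimme, 1 atm) above the complex of the two partners at ωB97M-V/def2-TZVP//B3LYP-D3(BJ)/def2-SVP in the gas phase. How far apart do the two zeros lie? Counted from the complex of the two partners the barrier in electronic energy at B3LYP-D3(BJ)/def2-SVP in the gas phase is 6.6 kcal/mol higher than counted from the separated molecules. The depth of the complex is no sharp number here: in a double-zeta basis close partners borrow each other's basis functions, and that lowers both the complex and the transition state by a few kcal/mol against the separated molecules.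

Where does the step lead? The path ends in a -18.2 kcal/mol reaction energy in electronic energy between the minima at the two ends of the path at ωB97M-V/def2-TZVP//B3LYP-D3(BJ)/def2-SVP in the gas phase. It also carries a -14.8 kcal/mol reaction energy in electronic energy between the minima at the two ends of the path at B3LYP-D3(BJ)/def2-SVP in the gas phase. The separated sides show a -27.6 kcal/mol reaction energy in electronic energy between the separate, relaxed molecules of the two sides at ωB97M-V/def2-TZVP//B3LYP-D3(BJ)/def2-SVP in the gas phase. The blind forecast of -17.0 kcal/mol for the reaction energy in electronic energy between the separate, relaxed molecules of the two sides at ωB97M-V/def2-TZVP//B3LYP-D3(BJ)/def2-SVP in the gas phase proved 10.6 kcal/mol too high.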